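Question: for the addition of `C=C` to `N#CC1=CC=CC1`, describe the step from the structures and state what barrier each of the available levels of theory assigns to it.

Answer. In `N#C[C:6]1=[CH:7][CH:8]=[CH:9]C1` the cyano group sits on C6, one end of the chain C6, C7, C8, C9 inside a five-membered ring. The other end, C9, carries only a hydrogen, and a ring methylene joins C9 back to C6. The partner `[CH2:2]=[CH2:5]` has two methylene ends, C2 and C5, with nothing else attached. The product `N#C[C@:6]12C[C@H:9]([CH:8]=[CH:7]1)[CH2:5][CH2:2]2` tells which bonds must change. C6-C2 forms and C9-C5 forms. C6-C7 drops to a single bond, C8-C9 drops to a single bond, and C2-C5 drops to a single bond. C7-C8 rises to a double bond. At the saddle point the reacting atoms form a ring of six atoms. C6 ends up as a bridgehead bearing the cyano group, C9 as a bridgehead bearing hydrogen, and the old ring methylene becomes the one-carbon bridge between them.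

How high is the climb to this saddle point, and how does the answer depend on the level that evaluates it? The geometries of the saddle point and of the minima were optimised at B3LYP-D3(BJ)/def2-SVP, and every other level is a single point on those geometries. As for the convention, barriers are counted from the separated molecules; unless something else is named they are given in electronic energy, in the gas phase, at B3LYP-D3(BJ)/def2-SVP. The optimisation level itself yields a 13.6 kcal/mol barrier in electronic energy above the separated molecules at B3LYP-D3(BJ)/def2-SVP in the gas phase, alongside a -25.7 kcal/mol reaction energy in electronic energy between the separate, relaxed molecules of the two sides at B3LYP-D3(BJ)/def2-SVP in the gas phase.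

What comes out with the same dispersion-corrected method in the other basis set? On those geometries the outcome is a 12.8 kcal/mol barrier in electronic energy above the separated molecules at B3LYP-D3(BJ)/6-31G(d)//B3LYP-D3(BJ)/def2-SVP in the gas phase; going from B3LYP-D3(BJ)/def2-SVP to B3LYP-D3(BJ)/6-31G(d)//B3LYP-D3(BJ)/def2-SVP, in electronic energy in the gas phase, moves the barrier, counted from the separated molecules, by 0.7 kcal/mol, which counts as about the same.

What does the uncorrected variant in that basis set say? Here the result is a 20.6 kcal/mol barrier in electronic energy above the separated molecules at B3LYP/6-31G(d)//B3LYP-D3(BJ)/def2-SVP in the gas phase, and going from B3LYP-D3(BJ)/def2-SVP to B3LYP/6-31G(d)//B3LYP-D3(BJ)/def2-SVP, in electronic energy in the gas phase, raises the barrier, counted from the separated molecules, by 7.1 kcal/mol.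

Next in line is a different method with a triple-zeta basis. The calculation finds a 15.7 kcal/mol barrier in electronic energy above the separated molecules at M06-2X/6-311+G(d,p)//B3LYP-D3(BJ)/def2-SVP in the gas phase, with a -29.2 kcal/mol reaction energy in electronic energy between the separate, relaxed molecules of the two sides at M06-2X/6-311+G(d,p)//B3LYP-D3(BJ)/def2-SVP in the gas phase. Against the optimisation level, going from B3LYP-D3(BJ)/def2-SVP to M06-2X/6-311+G(d,p)//B3LYP-D3(BJ)/def2-SVP, in electronic energy in the gas phase, raises the barrier, counted from the separated molecules, by 2.1 kcal/mol.

The remaining level supplies an 18.1 kcal/mol barrier in electronic energy above the separated molecules at ωB97M-V/def2-TZVP//B3LYP-D3(BJ)/def2-SVP in the gas phase, and going from B3LYP-D3(BJ)/def2-SVP to ωB97M-V/def2-TZVP//B3LYP-D3(BJ)/def2-SVP, in electronic energy in the gas phase, raises the barrier, counted from the separated molecules, by 4.5 kcal/mol.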